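`c1cncc([C:6]2=[CH:2][C:7](=[O:1])[C:5](=[O:3])[O:10]2)c1>>c1cncc([C:6]([CH:2]=[C:7]=[O:1])=[O:10])c1.[C-:5]#[O+:3]`

`FC(F)[C:6]1=[CH:2][C:7](=[O:1])[C:5](=[O:3])[O:10]1>>FC(F)[C:6]([CH:2]=[C:7]=[O:1])=[O:10].[C-:5]#[O+:3]`

Read from left to right, both reactions drawn here are of one class: each is a loss of carbon monoxide from a furan-2,3-dione to an alpha-oxoketene.

One group on C6 separates the two starting materials: the 3-pyridyl member has a pyridine ring joined there through a ring carbon, and the difluoromethyl member has a carbon bearing two fluorines and one hydrogen. The rest of both drawings is a five-membered ring of O10, C5, C7, C2 and C6. C5 and C7 are neighbouring carbonyl carbons, C5 carrying O3 and C7 carrying O1. C2 bears a hydrogen and is double-bonded to C6, and O10 bridges C6 and C5, so the C5 carbonyl is part of a cyclic ester.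

In both reactions two bonds break, O10-C5 and C5-C7, and no bond forms. The ring opens and C5 leaves with O3. In the remaining chain, O10-C6 rises to a double bond, C2-C6 drops to a single bond and C7-C2 rises to a double bond; in the leaving fragment, C5-O3 rises to a triple bond. The changed group stands next to the reacting atoms: C6 keeps its three neighbours and is bonded directly to O10, one end of O10-C5. The products are carbon monoxide and an open chain in which the group sits on the ketone carbon C6, joined through C2 to the ketene end, C7 and O1.

A barrier means, for both members, the height above the reactant at its lowest located minimum; a gap is called only where it is larger than 1.0 kcal/mol; one set of geometries, from B3LYP-D3(BJ)/def2-SVP, serves both levels; the kind of energy and the medium stay the same throughout: electronic energy, in the gas phase. The 3-pyridyl member comes to a barrier of 27.8 kcal/mol at B3LYP-D3(BJ)/def2-SVP, the difluoromethyl member to one of 23.9 kcal/mol; the difluoromethyl member's is the lower by 3.9 kcal/mol. At ωB97M-V/def2-TZVP the barrier is 27.5 kcal/mol for the 3-pyridyl member and 24.6 kcal/mol for the difluoromethyl member; the difluoromethyl member's is the lower by 2.9 kcal/mol. The change from B3LYP-D3(BJ)/def2-SVP to ωB97M-V/def2-TZVP moves the 3-pyridyl member's barrier by -0.3 kcal/mol and the difluoromethyl member's by +0.7 kcal/mol; taken as the difluoromethyl member's barrier less the 3-pyridyl member's, the gap is -3.9 kcal/mol at B3LYP-D3(BJ)/def2-SVP and -2.9 kcal/mol at ωB97M-V/def2-TZVP, a move of 1.0 kcal/mol. With 345 pairs of 238 reactions of this class counted, the sizes of the moves have these medians: 0.7 kcal/mol for a barrier, 0.5 kcal/mol for a gap; for eight of ten gaps the move is 1.9 kcal/mol or less; of the 196 pairs whose gap is called at B3LYP-D3(BJ)/def2-SVP, the order at ωB97M-V/def2-TZVP is the same in 171, the reverse in 2 and too close to call in 23; the count takes in this pair too. For a further pair of this class, the estimate of the gap at ωB97M-V/def2-TZVP is the gap at B3LYP-D3(BJ)/def2-SVP, to within 1.9 kcal/mol in eight cases of ten; a single barrier moves further, though by less than twice as much: 0.7 kcal/mol in the median against 0.5 kcal/mol; these numbers leave aside how near either level comes to the truth. Here the gap moves by 1.0 kcal/mol, which is within the allowance of 1.9 kcal/mol; the difluoromethyl member has the lower barrier at B3LYP-D3(BJ)/def2-SVP and at ωB97M-V/def2-TZVP alike: the order holds.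

How often such an estimate holds was counted on some computed cases of the class; for further cases it may hold less often.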